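`C[C:8](C)=[N+:4]=[N-:7].C[C:6](CO)=[CH2:9]`

What can be read off the drawn structures alone? The diazo carbon C8 of `C[C:8](C)=[N+:4]=[N-:7]` bears two methyl groups, and its terminal nitrogen is N7. The alkene has a methylene end, C9, and a substituted end, C6. One methyl group sits on C6 in both members. The second group on C6 is the one that varies: a hydroxymethyl group in `C=C(C)CO` and a methyl group in `C=C(C)C`. The step itself is `C[C:8](C)=[N+:4]=[N-:7].C[C:6](CO)=[CH2:9]>>C[C:8]1(C)[N:4]=[N:7][CH2:9][C@:6]1(C)CO`. C8-C6 forms, N7-C9 forms, and the new ring has five atoms. The varied group therefore sits on an atom that gains a bond, with one carbon between its oxygen and C6.

What could one hydroxyl do from that position? The forecaster reasoned that the hydroxyl could turn toward the negative charge developing on the nitrogen end of the dipole. It argued that the separated alkene would have no such partner, and that this contact would be gained only on reaching the transition state. A weak inductive pull through the methylene was thought to add a smaller effect in the same direction. The forecaster reasoned that neither effect would be large because the flexible tether would make the contact imperfect. The forecaster expected the hydroxymethyl member to have the lower barrier, and it guessed the size of the gap.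

Unless something else is named, an energy here is an electronic energy at ωB97M-V/def2-TZVP on geometries from B3LYP-D3(BJ)/def2-SVP in the gas phase, and a barrier is counted from the separated molecules. On the direction of the effect, the blind forecast that the hydroxymethyl member would have the lower barrier holds: the barrier in electronic energy above the separated molecules at ωB97M-V/def2-TZVP//B3LYP-D3(BJ)/def2-SVP in the gas phase for the methyl member, 18.0 kcal/mol, is higher than that for the hydroxymethyl member, 16.5 kcal/mol. The blind forecast of 1.5 kcal/mol for the gap by which the hydroxymethyl member would lie below the other, both barriers taken in electronic energy above the separated molecules at ωB97M-V/def2-TZVP//B3LYP-D3(BJ)/def2-SVP in the gas phase, came out exactly right, which counts as a hit. With the group on C6 changed, the barrier in electronic energy above the separated molecules at ωB97M-V/def2-TZVP//B3LYP-D3(BJ)/def2-SVP in the gas phase of the hydroxymethyl member lies 1.5 kcal/mol below that of the methyl member.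

That is an energy, and an energy says nothing yet about the bonds. What has to be known next is what each transition state looks like, and that needs a measure: the bond orders are of Wiberg's kind, in the IAO basis, at B3LYP-D3(BJ)/def2-SVP. The new bond at C6 is the obvious place to begin, with its partner N7-C9 beside it. In the calculation, N7-C9 and C8-C6 are about equally far along at the transition state of the hydroxymethyl member, and at the transition state of the methyl member, N7-C9 and C8-C6 are about equally far along. Does the comparison of the two members across these bonds show anything? The two members are about the same in the mean share of their change in bond order that the two forming bonds have made, the share of its change in bond order that C8-C6 has made, the share of its change in bond order that N7-C9 has made and the synchronicity, all at the transition state. And where on the path do these structures stand? The transition state is early in both members.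

A sceptic still has to ask where the step ends. The reaction energy in electronic energy between the separate, relaxed molecules of the two sides at ωB97M-V/def2-TZVP//B3LYP-D3(BJ)/def2-SVP in the gas phase for the methyl member, -39.2 kcal/mol, and that for the hydroxymethyl member, -40.1 kcal/mol, are about the same.

One check remains: does the gap between the barriers hang on the method? The barrier in electronic energy above the separated molecules at B3LYP-D3(BJ)/def2-SVP in the gas phase for the hydroxymethyl member, 12.5 kcal/mol, is lower than that for the methyl member, 14.4 kcal/mol.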